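What barrier and what transition state does this step have: `FC(F)/[CH:2]=[CH:9]/[CH:5]=[CH:1]/CCC[CH:8]=[CH2:3]>>FC(F)[C@@H:2]1[CH2:3][C@@H:8]2CCC[C@@H:1]2[CH:5]=[CH:9]1`?

Let us take it slowly, the way somebody would with only the drawing in hand. The forecaster reasoned that the conjugated chain C2, C9, C5, C1 would serve as the diene and that the vinyl end C8, C3 would add across it.

The step drawn here, read from left to right, is an intramolecular Diels-Alder reaction.

Look at what the drawing itself offers. C1-C5 and C9-C2 are drawn double, with C5-C9 between them and a difluoromethyl group on C2. A three-carbon tether runs from C1 to C8, and C8 is the inner carbon of the terminal vinyl group. Two bonds form, C1-C8 and C2-C3, while C5-C9 rises to a double bond and C1-C5, C9-C2 and C3-C8 drop to single bonds. The product carries a five-membered ring fused to a six-membered ring.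

Now to the height. The forecaster argued that the diene would have to rotate and the tether would have to coil before any bonding cost was paid. It reasoned that neither partner would be strongly activated. The alkene was expected to be plain and the difluoromethyl group was expected to withdraw only weakly. The forecaster judged that preorganization by the tether and dispersion between the folded chains would trim the barrier a little.

Next come the distances. The forecaster reasoned that the short tether would force C8 against C1. It expected C2-C3 to stay longer because that pair would involve the substituted diene end and the free vinyl end. The forecaster concluded that both pairs would sit well beyond full bonds and that the transition state would be central on the path.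

Now to the calculation. The path we follow has a cis ring fusion. The saddle point appears with a single imaginary frequency of 484i cm-1, and along the path the bonds change in one stage.

What follows is electronic energy at B3LYP-D3(BJ)/def2-SVP in the gas phase, with each barrier counted from the reactant at its lowest located minimum, wherever nothing else is named. Rescoring the same structures gives a 26.5 kcal/mol barrier at M06-2X/def2-TZVP//B3LYP-D3(BJ)/def2-SVP in the gas phase, in electronic energy, above the reactant at its lowest located minimum. A second rescoring gives a 26.9 kcal/mol barrier at ωB97X-D/6-311+G(d,p)//B3LYP-D3(BJ)/def2-SVP in the gas phase, in electronic energy, above the reactant at its lowest located minimum. The last of the barriers to consider is a 21.2 kcal/mol barrier at B3LYP-D3(BJ)/def2-SVP in the gas phase, in electronic energy, above the reactant at its lowest located minimum. The blind forecast of 25.0 kcal/mol for the barrier in electronic energy above the reactant at its lowest located minimum at B3LYP-D3(BJ)/def2-SVP in the gas phase came out 3.8 kcal/mol too high.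

Past the saddle point the path reaches the bicycle `FC(F)[C@H]1C=C[C@H]2CCC[C@H]2C1`, with a -36.3 kcal/mol reaction energy at B3LYP-D3(BJ)/def2-SVP in the gas phase, in electronic energy, between the reactant and the product, each at its lowest located minimum.

Return now to the saddle point and its geometry. The bond shared by the two rings appears as C1-C8 at 2.30 Å at the transition state. The forecast of 2.15 Å for C1-C8 came out 0.15 Å too short, which counts as a hit. The bond at the carbon bearing the difluoromethyl group appears as C2-C3 at 2.19 Å. The forecast of 2.35 Å for C2-C3 came out 0.16 Å too long. The guess that C2-C3 would stay longer than C1-C8 does not hold: at this saddle point it is the shorter of the two. In the finished bicycle the two bonds stand as C1-C8 at 1.55 Å at the product end of the path and C2-C3 at 1.53 Å.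

One question remains: where on the path does the saddle point stand? By bond order is meant the Wiberg bond order in the IAO basis, by charge the IAO charge. For the forming pair the calculation shows a bond order of 0.33 for C1-C8 at the transition state and a bond order of 0.39 for C2-C3. Within the old diene the same structure has a bond order of 1.48 for C1-C5, a bond order of 1.40 for C5-C9 and a bond order of 1.44 for C9-C2. On average the two forming bonds stand at 36% of their change in bond order. The blind forecast that the transition state would be central does not hold: the saddle point is early.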